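`C[c:6]1[c:3](N)[n:1]o[cH:9]1`

Notes to self on the isoxazole ring-closure series. Start with the drawn structures. Every reactant is a five-membered ring holding one oxygen and one nitrogen next to each other, with an amino group on C3 and a methyl group on C6. The ring oxygen sits between N1 and C9. The parent case is `Cc1conc1N`, and its labelled reaction is `C[c:6]1[c:3](N)[n:1]o[cH:9]1>>C[C:6]1=[C:3](N)[N:1]2O[C@H:9]21`.

What happens in each member: C9-N1 forms across the ring. N1, the ring oxygen and C9 then make a three-membered ring, fused to a four-membered ring made of N1, C3, C6 and C9. In the drawn product C3-C6 rises to a double bond, while C6-C9 drops to a single bond and C3-N1 drops to a single bond. Nothing is marked as breaking; the oxygen keeps both of its ring bonds.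

What differs: only the group on C9, which is one of the two atoms that get joined. So the varied position sits directly on a reacting atom and next to the ring oxygen and to C6. The hydrogen member is the one above. The hydroxy member starts from `C[c:6]1[c:3](N)[n:1]o[c:9]1O`, the amino member from `C[c:6]1[c:3](N)[n:1]o[c:9]1N`, the methyl member from `C[c:9]1o[n:1][c:3](N)[c:6]1C`. Grouping as drawn: two members attach to C9 through a heteroatom that carries lone pairs (hydroxy, amino), two attach through hydrogen or carbon (hydrogen, methyl). In the products, C9 of the hydroxy member carries two oxygens and a nitrogen, and C9 of the amino member carries two nitrogens and an oxygen; see `CC1=C(N)N2OC12O` and `CC1=C(N)N2OC12N`.

How high is the climb for each member? Convention before any energy: the level is ωB97M-V/def2-TZVP//B3LYP-D3(BJ)/def2-SVP in the gas phase and the energies are given in electronic energy, unless something else is named; a barrier is counted from the minimum at the reactant end of the path. The four computed values come out, in rising order of the barrier in electronic energy above the minimum at the reactant end of the path at ωB97M-V/def2-TZVP//B3LYP-D3(BJ)/def2-SVP in the gas phase: the amino member, 72.2 kcal/mol; the hydroxy member, 75.2 kcal/mol; the methyl member, 88.7 kcal/mol; the hydrogen member, 93.0 kcal/mol. The spread across the four is a range of 20.8 kcal/mol between the lowest and the highest value of the barrier in electronic energy above the minimum at the reactant end of the path at ωB97M-V/def2-TZVP//B3LYP-D3(BJ)/def2-SVP in the gas phase in the series.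

Next question: how far has the new bond come at the saddle point? A note on the measure: the bond orders are of Wiberg's kind, in the IAO basis, at B3LYP-D3(BJ)/def2-SVP. For the two members with hydrogen or carbon on C9, C9-N1 has covered 37% of the way to its product bond order at the transition state of the hydrogen member, and C9-N1 has covered 36% of the way to its product bond order at the transition state of the methyl member. For the two members with a heteroatom on C9, C9-N1 has covered 40% of the way to its product bond order at the transition state of the hydroxy member, and C9-N1 has covered 45% of the way to its product bond order at the transition state of the amino member. On where the saddle point lies along the path, the transition state of the hydrogen member is early and the transition state of the methyl member is early. For the other pair, the transition state of the hydroxy member is central and the transition state of the amino member is central.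

Now the other end of the path: what does the bicyclic product cost in each member? The products line up, in rising order of the reaction energy in electronic energy between the minima at the two ends of the path at ωB97M-V/def2-TZVP//B3LYP-D3(BJ)/def2-SVP in the gas phase: the hydroxy member, 61.5 kcal/mol; the amino member, 63.2 kcal/mol; the methyl member, 65.3 kcal/mol; the hydrogen member, 66.8 kcal/mol.

Does the reaction energy go along with the barrier here? Among the four members, in five of the six pairs that differ in both, the lower barrier in electronic energy above the minimum at the reactant end of the path at ωB97M-V/def2-TZVP//B3LYP-D3(BJ)/def2-SVP in the gas phase goes with the lower reaction energy between the minima at the two ends of the path, in the other one with the higher.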